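`C[CH2:3][CH2:2][NH:5][NH2:6]`

How far does the barrier of this step depend on the level of theory, and what should I allow for on the next step of its kind?

Start with the groups at the reacting atoms as drawn: C3 bears the methyl group, and N6 stands at the end of the chain on N5, in `C[CH2:3][CH2:2][NH:5][NH2:6]>>[H]/[N:6]=[NH+:5]\[CH2-:2].C[CH3:3]`. The steps classed with this one are steps that start from one molecule, taken from a public data set and computed anew; they share one pattern of bonds with it: a carbon-hydrogen bond forms, a carbon-carbon bond breaks, a hydrogen-nitrogen bond breaks and a nitrogen-nitrogen single bond becomes a double bond. Of a structure only the changing bonds, and which of them have an atom in common, decide on membership; 10 non-hydrogen atoms is the largest member's size.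

The reactant is propylhydrazine, a chain that runs from the methyl group through C3 and C2 to N5 and N6. C3 carries two hydrogens besides the methyl group, C2 carries two hydrogens, N5 carries one, and N6 carries two, one of them H6. In this step C2-C3 breaks, which cuts the chain in two. N6-H6 breaks and C3-H6 forms, which carries H6 across to C3. At the saddle point C3, C2, N5, N6 and H6 form a ring of five atoms. N5-N6 rises to a double bond. One product is ethane, with the former H6 now on C3. In the other, N6 bears one hydrogen, N5 bears one hydrogen and a formal positive charge, and C2 bears two hydrogens and a formal negative charge.

Both barriers are electronic energies in the gas phase, counted from the minimum at the reactant end of the path, on geometries from B3LYP-D3(BJ)/def2-SVP.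

This step's barrier reads 76.2 kcal/mol at M06-2X/def2-TZVP and 76.4 kcal/mol at ωB97M-V/def2-TZVP, a move by +0.2 kcal/mol. That move has a median of 0.0 kcal/mol in its class (57 steps computed alike) and runs from -0.5 kcal/mol to +0.4 kcal/mol in eight of ten: this step lies inside that span. The class's median move is small, 0.0 kcal/mol, so it is the allowance that counts; what carries over to a next step computed alike is the barrier at M06-2X/def2-TZVP plus the class's median, with an allowance of 0.5 kcal/mol, as an estimate of the barrier at ωB97M-V/def2-TZVP: it held in eight of ten or more of these steps. Taken as it is, this step's barrier at M06-2X/def2-TZVP misses the one at ωB97M-V/def2-TZVP by 0.2 kcal/mol; once the median is added the distance is 0.2 kcal/mol (the sum: 76.2 kcal/mol): within the allowance. This step is itself among the 57 steps counted.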